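Take `N[C:1](=O)[O:7]O.C[CH:9]=[CH2:4]>>C[C@H:9]([O:7]O)[CH2:4][C:1](N)=O` and name the bonds to be made and broken by their atom labels. Sorted by what happens to the bonds, this step stands with steps that start from two molecules, from a public data set, recomputed alike, in which likewise a carbon-carbon bond forms, a carbon-oxygen bond forms, a carbon-oxygen bond breaks and a carbon-carbon double bond becomes a single bond. Membership goes by the changing bonds and by which of them share an atom, not by what else the molecules bear; the largest member has 10 non-hydrogen atoms. What has to be made? C4-C1 forms, and C9-O7 forms. What has to be broken? C1-O7 breaks, and the double bond C9-C4 drops to a single bond. Now, what does each partner bring to the reacting atoms? On the left of the arrow you have a small molecule built round C1, a carbonyl carbon that bears an amino group, a doubly bonded oxygen and O7. O7 in turn carries a further oxygen with its hydrogen, a hydroxyl group. Also on the left you have propene, and its two alkene carbons differ: C9 bears the methyl group and one hydrogen, while C4 is the methylene end with two hydrogens. How are the reacting atoms arranged at the saddle point? There C1, O7, C9 and C4 form a ring of four atoms. And what is new in the product? You now have an unbranched chain of four carbons, running from the methyl carbon through C9 and C4 to C1. C1 is the carbon of an amide group, and C9 bears a hydroperoxy group along with its methyl group and hydrogen, as a stereocentre drawn as one enantiomer. The geometries come from B3LYP-D3(BJ)/def2-SVP; the barriers, electronic energies in the gas phase, count from the separated molecules. This step's barrier is 56.5 kcal/mol at M06-2X/def2-TZVP and 54.1 kcal/mol at ωB97M-V/def2-TZVP: it moves by -2.4 kcal/mol. The 179 steps of its class computed alike show -2.8 kcal/mol in the median for that change, eight of ten between -4.1 kcal/mol and -1.7 kcal/mol: this step lies inside that span. For a next step of this class computed alike, add the class's median to its barrier at M06-2X/def2-TZVP and allow 1.3 kcal/mol either way for the barrier at ωB97M-V/def2-TZVP: eight of ten or more of the counted steps lay inside. This step's own barriers, 56.5 kcal/mol at M06-2X/def2-TZVP and 54.1 kcal/mol at ωB97M-V/def2-TZVP, differ by 2.4 kcal/mol; once the median is added the distance is 0.4 kcal/mol (the sum: 53.7 kcal/mol): within the allowance. This step is one of the 179 steps counted.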